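`COC[C@H:5]1[CH:8]=[CH:9][CH2:2][C:6](=O)[O:3]1>>COC/[CH:5]=[CH:8]/[CH:9]=[CH2:2].O=[C:6]=[O:3]`

`O=[C:6]1[CH2:2][CH:9]=[CH:8][C@H:5](C2CCCC2)[O:3]1>>O=[C:6]=[O:3].C1CCC(/[CH:5]=[CH:8]/[CH:9]=[CH2:2])C1`

As drawn, from left to right, either reaction is a retro-hetero-Diels-Alder loss of carbon dioxide from a 3,6-dihydro-2-pyranone to a diene.

The two reactants differ at one position: C5 carries a methoxymethyl group in the methoxymethyl member and a cyclopentyl group in the cyclopentyl member. The rest of the drawing is common to both. Each reactant is a six-membered ring of one oxygen and five carbons. Going round it, O3 is bonded to the carbonyl carbon C6, C6 to the methylene carbon C2, C2 to C9, C9 is double-bonded to C8, and C8 is bonded to C5, which closes the ring back to O3. In both reactions the bonds C2-C6 and C5-O3 break, and the ring comes apart into two molecules. As drawn, no bond forms between atoms that were apart. Of the bonds that remain, C2-C9, C8-C5 and O3-C6 each rise to a double bond, and C9-C8 drops to a single bond. The changed group sits on C5, an atom that loses a bond, and stays there in the product. One product is carbon dioxide, built from C6 and its two oxygens, O3 among them. The other is a diene, the chain C5, C8, C9, C2, with a methylene end at C2.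

Each structure is the one optimised at B3LYP-D3(BJ)/def2-SVP, whatever the level of its energy; all barriers here are electronic energies in the gas phase; at 1.0 kcal/mol or less a gap counts as too close to call; the zero of both barriers is the reactant at its lowest located minimum.

For the methoxymethyl member the barrier at B3LYP/def2-SVP is 36.8 kcal/mol, for the cyclopentyl member it is 35.7 kcal/mol; the cyclopentyl member's is the lower by 1.1 kcal/mol.

At B3LYP-D3(BJ)/def2-SVP, the methoxymethyl member has a barrier of 36.1 kcal/mol and the cyclopentyl member one of 36.9 kcal/mol, a gap of 0.8 kcal/mol: too close to call.

Between B3LYP/def2-SVP and B3LYP-D3(BJ)/def2-SVP the two barriers move by -0.7 kcal/mol (the methoxymethyl member) and +1.2 kcal/mol (the cyclopentyl member): the gap (the cyclopentyl member's barrier less the methoxymethyl member's) goes from -1.1 kcal/mol to +0.8 kcal/mol and so moves by 1.9 kcal/mol.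

For the 387 pairs counted in this class, which 306 reactions make up, barriers move by 0.9 kcal/mol in the median, gaps by 0.4 kcal/mol, each taken without its sign; in eight of ten pairs the gap moves by 1.0 kcal/mol at most; counted over the 253 pairs whose gap is called at B3LYP/def2-SVP: the same order at B3LYP-D3(BJ)/def2-SVP in 236, the other order in none, too close to call in 17; this pair is one of those counted.

Where a further pair of the class comes in, the gap at B3LYP-D3(BJ)/def2-SVP is estimated as the gap at B3LYP/def2-SVP, plus or minus 1.0 kcal/mol in eight cases of ten; against a gap's 0.4 kcal/mol, a barrier's own median move is 0.9 kcal/mol: twice as much or more; what is counted is how the change of level carries through a pair, not the error of either level.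

The gap of this pair moves by 1.9 kcal/mol, which lies beyond the 1.0 kcal/mol of eight in ten; the order of the two is called at B3LYP/def2-SVP and too close to call at B3LYP-D3(BJ)/def2-SVP.

How often such an estimate holds was counted on some computed cases of the class; for further cases it may hold less often.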